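A: Start with the bonds, on this drawing: `C[C:1](=[CH2:7])[N-:4][N+:5]#[C:2]C1OCCO1>>C[C:1]1=[N:4][N:5]=[C:2](C2OCCO2)[CH2:7]1`. C2-C7 is the one bond that forms, and no bond breaks. N4-C1 rises to a double bond, C1-C7 drops to a single bond, and C2-N5 goes from triple to double.

B: Which ring does that close, and what happens to the charges?

A: The new ring runs through C1, N4, N5, C2 and C7. Counted on the drawn product, it has five members. The methyl group stays on C1, the dioxolane ring stays on C2, and C7 is the methylene end. The formal charges on N4 and N5 are gone in the product.

A: The step drawn here, read from left to right, is a 1,5-electrocyclisation of an N-vinyl nitrile imine.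

B: What is open, then? How high is the barrier, and what does it mean to quote one figure for it? Does that figure stay put on the same structures when the level of theory changes? Where does the step end?

A: One convention for what comes now: unless something else is named, an energy here is an electronic energy at ωB97M-V/def2-TZVP on geometries from B3LYP-D3(BJ)/def2-SVP in the gas phase, and a barrier is counted from the reactant at its lowest located minimum.

B: Then the height of the saddle point.

A: The calculation arrives at a barrier in electronic energy above the reactant at its lowest located minimum at ωB97M-V/def2-TZVP//B3LYP-D3(BJ)/def2-SVP in the gas phase that comes to 13.7 kcal/mol.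

B: That is one figure for one saddle point. What do other levels make of the same geometries?

A: Level after level on the same structures (the saddle point and the minima on both sides, from B3LYP-D3(BJ)/def2-SVP), the barrier in electronic energy above the reactant at its lowest located minimum in the gas phase reads 17.2 kcal/mol at B3LYP-D3(BJ)/def2-SVP, 17.5 kcal/mol at B3LYP/6-31G(d), 16.9 kcal/mol at PBE0-D3(BJ)/def2-SVP, 16.4 kcal/mol at ωB97X-D/def2-SVP and 13.7 kcal/mol at ωB97M-V/def2-TZVP.

B: Take them one at a time, each against the level that supplied the geometries.

A: Going from B3LYP-D3(BJ)/def2-SVP to B3LYP/6-31G(d)//B3LYP-D3(BJ)/def2-SVP, in electronic energy in the gas phase, moves the barrier, counted from the reactant at its lowest located minimum, by 0.3 kcal/mol, which counts as about the same.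

B: The next functional along?

A: Going from B3LYP-D3(BJ)/def2-SVP to PBE0-D3(BJ)/def2-SVP//B3LYP-D3(BJ)/def2-SVP, in electronic energy in the gas phase, moves the barrier, counted from the reactant at its lowest located minimum, by 0.3 kcal/mol, which counts as about the same.

B: And the third?

A: Going from B3LYP-D3(BJ)/def2-SVP to ωB97X-D/def2-SVP//B3LYP-D3(BJ)/def2-SVP, in electronic energy in the gas phase, moves the barrier, counted from the reactant at its lowest located minimum, by 0.8 kcal/mol, which counts as about the same.

B: Last question: where does the step lead, from the open chain to the closed ring?

A: The path ends on a reaction energy in electronic energy between the minima at the two ends of the path at B3LYP-D3(BJ)/def2-SVP in the gas phase that comes to -40.3 kcal/mol. The ring closure shows a reaction energy in electronic energy between the minima at the two ends of the path at ωB97M-V/def2-TZVP//B3LYP-D3(BJ)/def2-SVP in the gas phase that comes to -51.3 kcal/mol.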